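The forecaster pictured a concerted cycloreversion of a four-membered lactone. Let us put that on the board and look at what it had to work with. We draw `C[C@@:8]1(C(F)(F)F)[CH2:3][C:1](=O)[O:7]1`. Going round the ring we pass C8, C3, C1 and O7, and then we are back at C8. C8 carries a methyl group and a trifluoromethyl group, C3 is a methylene carbon, and C1 carries the carbonyl oxygen. Two bonds break, C3-C1 and C8-O7. The other two ring bonds stay in place: C3-C8 rises to a double bond and O7-C1 rises to a double bond. What we write on the right of the arrow is `C=C(C)C(F)(F)F` and `O=C=O`.

Now we follow the forecaster toward an energy. It reasoned that C8 would take on partial cationic character as O7 leaves. A methyl group on C8 should stabilise that positive character and should lower the barrier. The trifluoromethyl group on the same carbon should destabilise it, and it should push the breaking back toward something more neutral. The forecaster concluded that the two effects would roughly cancel. The forecaster expected a barrier close to that of a plain four-membered lactone.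

Next we take up the geometry of the saddle. The forecaster expected C8-O7 to be broken further than C3-C1 at the transition state. It pictured both bonds at intermediate lengths between bonded and separated. It assumed that the energy would be released mainly beyond the saddle. The forecaster concluded that the transition state would be central.

Now we put our questions to the calculation, one at a time. One convention serves the whole board: barriers are counted from the reactant at its lowest located minimum; unless something else is named they are given in electronic energy, in the gas phase, at ωB97M-V/def2-TZVP//B3LYP-D3(BJ)/def2-SVP. What do the two sides of the arrow look like in energy? Comparing them, we have a reaction energy of -8.2 kcal/mol in electronic energy between the separate, relaxed molecules of the two sides at ωB97M-V/def2-TZVP//B3LYP-D3(BJ)/def2-SVP in the gas phase. And how high is the climb to the transition state? For that climb the calculation has a barrier in electronic energy above the reactant at its lowest located minimum at ωB97M-V/def2-TZVP//B3LYP-D3(BJ)/def2-SVP in the gas phase that comes to 45.3 kcal/mol. The blind forecast of 41.0 kcal/mol for the barrier in electronic energy above the reactant at its lowest located minimum at ωB97M-V/def2-TZVP//B3LYP-D3(BJ)/def2-SVP in the gas phase lies 4.3 kcal/mol under the calculated value.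

We move from energy to the two ring bonds, starting with the carbon-carbon one. The optimised structure has C3-C1 at 1.53 Å at the reactant end of the path. The transition state then has C3-C1 at 1.82 Å at the transition state. The forecast of 1.95 Å for C3-C1 is 0.13 Å longer than the calculated value and counts as a hit.

The carbon-oxygen ring bond is next on the board. In the calculation we find C8-O7 at 1.46 Å at the reactant end of the path, and the transition state has C8-O7 at 2.12 Å at the transition state. The forecast of 2.05 Å for C8-O7 is 0.07 Å shorter than the calculated value and counts as a hit.

Lengths are one measure, and bond orders are the next. Bond orders are Wiberg bond orders in the IAO basis and charges are IAO charges, at B3LYP-D3(BJ)/def2-SVP. For the two bonds that break, the calculation has C3-C1 with a bond order of 0.52 at the transition state and C8-O7 with a bond order of 0.21. The two remaining ring bonds complete the picture, with C3-C8 with a bond order of 1.28 and O7-C1 with a bond order of 1.47.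

How far has each breaking bond come? In terms of progress, C3-C1 has covered 45% of the way to its product bond order, and C8-O7 has covered 77% of the way to its product bond order. On average the two breaking bonds stand at 61% of their change in bond order, and the calculation reports a synchronicity of 0.74 at the transition state. The blind forecast that the transition state would be central does not hold: the transition state is late.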